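How high is the barrier of the step below, and which number does that word stand for?

In the diene `C[C:5]1=[CH:1]CC[CH:9]=[CH:3]1`, a six-membered ring, a methyl group sits on C5. C5 is bonded to C1 and to C3, and C3 is bonded to C9. C1 and C9 each carry one hydrogen, and two methylene groups link them through the saturated side of the ring. In the alkyne `C[C:6]#[C:8]C=O`, C6 carries a methyl group and C8 carries an aldehyde group, joined directly to the triple bond.

The reaction as drawn is `C[C:5]1=[CH:1]CC[CH:9]=[CH:3]1.C[C:6]#[C:8]C=O>>C[C:5]1=[CH:3][C@@H:9]2CC[C@H:1]1[C:6](C)=[C:8]2C=O`.

The step drawn here, read from left to right, is a Diels-Alder reaction with an alkyne as the dienophile. Turning an acyl group about its bond to the alkyne carbon can give more than one saddle point, and only one of them is given here, so its barrier is not shown to be the lowest; a check of eight reactions of amide, aldehyde, trifluoromethyl ketone and diester alkynes (b3lyp-d3bj with def2-svp, up to five starts each) found two to four, the two lowest about the same in height on six, close on two.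

Two bonds form, C1-C6 and C9-C8. C5-C3 rises to a double bond, while C1-C5 and C3-C9 each drop to a single bond. C6-C8 is drawn triple on the left and double on the right. At the transition state the reacting atoms form a ring of six atoms.

The forecaster reasoned that the aldehyde group on C8 would activate the triple bond. The forecaster argued that the methyl group on C6 would dampen that activation and raise the barrier a little. The forecaster assumed that a diene held in a ring would help the barrier, but it thought that the alkyne would have to bend substantially. The forecaster concluded that these effects would be balanced against one another in its figure for the barrier. For the reaction energy, the forecaster reasoned that trading two pi bonds for two sigma bonds should be strongly downhill. It thought that the ring framework of the product would give back some of that gain.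

Unless the sentence names something else, read every energy as electronic energy at ωB97M-V/def2-TZVP on geometries from B3LYP-D3(BJ)/def2-SVP in the gas phase and every barrier as measured from the separated molecules. On that convention, the saddle point stands at a barrier of 19.6 kcal/mol at ωB97M-V/def2-TZVP//B3LYP-D3(BJ)/def2-SVP in the gas phase, in electronic energy, above the separated molecules. The blind forecast of 22.0 kcal/mol for the barrier in electronic energy above the separated molecules at ωB97M-V/def2-TZVP//B3LYP-D3(BJ)/def2-SVP in the gas phase came out 2.4 kcal/mol too high.

Zero-point energy is the next kind to consider, and the calculation returns a barrier of 21.2 kcal/mol at ωB97M-V/def2-TZVP//B3LYP-D3(BJ)/def2-SVP in the gas phase, in electronic energy with zero-point energy, above the separated molecules. Enthalpy comes after it: going from electronic energy to enthalpy at B3LYP-D3(BJ)/def2-SVP in the gas phase moves the barrier, counted from the separated molecules, by 0.9 kcal/mol: the two values count as about the same. Free energy brings a barrier of 34.7 kcal/mol at ωB97M-V/def2-TZVP//B3LYP-D3(BJ)/def2-SVP in the gas phase, in free energy (harmonic, 1 atm), above the separated molecules. Put as a shift, going from electronic energy to free energy (harmonic, 1 atm) at B3LYP-D3(BJ)/def2-SVP in the gas phase raises the barrier, counted from the separated molecules, by 15.1 kcal/mol.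

The treatment of low modes after Grimme gives each vibration an entropy lying between that of a harmonic oscillator and that of a free rotor, nearer the rotor the softer the vibration, while zero-point energy and enthalpy stay harmonic. This treatment yields a barrier of 34.9 kcal/mol at ωB97M-V/def2-TZVP//B3LYP-D3(BJ)/def2-SVP in the gas phase, in free energy (low modes after Grimme, 1 atm), above the separated molecules.

The standard state is the remaining choice. The harmonic treatment then gives a barrier of 32.8 kcal/mol at ωB97M-V/def2-TZVP//B3LYP-D3(BJ)/def2-SVP in the gas phase, in free energy (harmonic, 1 M), above the separated molecules. With the low modes treated after Grimme, the saddle point lies at a barrier of 33.0 kcal/mol at ωB97M-V/def2-TZVP//B3LYP-D3(BJ)/def2-SVP in the gas phase, in free energy (low modes after Grimme, 1 M), above the separated molecules.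

What remains is where the step leads, the product `CC1=C[C@@H]2CC[C@H]1C(C)=C2C=O`. The path ends with a reaction energy of -51.1 kcal/mol at ωB97M-V/def2-TZVP//B3LYP-D3(BJ)/def2-SVP in the gas phase, in electronic energy, between the minima at the two ends of the path. The geometry level gives a reaction energy of -50.1 kcal/mol at B3LYP-D3(BJ)/def2-SVP in the gas phase, in electronic energy, between the minima at the two ends of the path. The two sides show a reaction energy of -56.3 kcal/mol at ωB97M-V/def2-TZVP//B3LYP-D3(BJ)/def2-SVP in the gas phase, in electronic energy, between the separate, relaxed molecules of the two sides. The blind forecast of -38.0 kcal/mol for the reaction energy in electronic energy between the separate, relaxed molecules of the two sides at ωB97M-V/def2-TZVP//B3LYP-D3(BJ)/def2-SVP in the gas phase came out 18.3 kcal/mol too high.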